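`CC(=O)[N-:6]/[N+:3](C)=[N:8]/C.c1coc([C:1]#[CH:2])c1>>CC(=O)[N:6]1[N:3](C)[N:8](C)[CH:2]=[C:1]1c1ccco1`

`COC(=O)[N-:6]/[N+:3](C)=[N:8]/C.c1coc([C:1]#[CH:2])c1>>COC(=O)[N:6]1[N:3](C)[N:8](C)[CH:2]=[C:1]1c1ccco1`

As drawn, from left to right, either reaction is a 1,3-dipolar cycloaddition of an azimine to an alkyne.

Same in the acetyl member and the methoxycarbonyl member: the alkyne partner is ethynylfuran, a furan ring with a carbon-carbon triple bond on the ring carbon next to the ring oxygen. C1 is the alkyne carbon attached to the furan, and C2 is the terminal alkyne carbon with its hydrogen. The azimine core is also shared, a chain of three nitrogens. N6 carries the formal negative charge. N3, in the middle, carries the formal positive charge and a methyl group. N8 carries the other methyl group and is drawn double-bonded to N3.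

Two bonds form: N8-C2 and N6-C1. No bond breaks as drawn. N8-N3 drops to a single bond, and C2-C1 drops to a double bond. The products are drawn with no formal charges on N6 and N3.

The one group that is changed sits on N6: an acetyl group in the acetyl member, a methoxycarbonyl group in the methoxycarbonyl member. Its carbonyl carbon is bonded directly to N6, an atom that takes on a new bond. On that carbonyl carbon, the acetyl member has a methyl group and the methoxycarbonyl member a methoxy group.

Each product is a five-membered ring of N6, N3, N8, C2 and C1, with the furan on C1, methyl groups on N3 and N8, and the changed group on N6.

No lower barrier is named where the two lie within 1.0 kcal/mol; all barriers here are electronic energies in the gas phase; both members' barriers are counted from the separated molecules; the energies at both levels rest on the geometries optimised at B3LYP-D3(BJ)/def2-SVP.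

The acetyl member comes to a barrier of 12.1 kcal/mol at M06-2X/def2-TZVP, the methoxycarbonyl member to one of 13.9 kcal/mol, a gap of 1.8 kcal/mol with the acetyl member as the lower.

At ωB97M-V/def2-TZVP the calculation gives 10.9 kcal/mol for the acetyl member and 13.0 kcal/mol for the methoxycarbonyl member, a gap of 2.1 kcal/mol with the acetyl member as the lower.

From M06-2X/def2-TZVP to ωB97M-V/def2-TZVP the acetyl member's barrier moves by -1.2 kcal/mol and the methoxycarbonyl member's by -0.9 kcal/mol; taken as the methoxycarbonyl member's barrier less the acetyl member's, the gap is +1.8 kcal/mol at M06-2X/def2-TZVP and +2.1 kcal/mol at ωB97M-V/def2-TZVP, a move of 0.3 kcal/mol.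

Over 570 counted pairs, made of 377 reactions of this class, the same change of level moves a barrier by 1.0 kcal/mol in the median and a pair's gap by 0.4 kcal/mol, sizes without sign; eight of ten gaps move by 0.8 kcal/mol or less; of the 402 pairs whose gap is called at M06-2X/def2-TZVP, the order at ωB97M-V/def2-TZVP is the same in 358, the reverse in none and too close to call in 44; this pair is one of those counted.

Turning to a further pair of the class, the gap at ωB97M-V/def2-TZVP is estimated as the gap at M06-2X/def2-TZVP, plus or minus 0.8 kcal/mol in eight cases of ten; the barriers themselves move at least twice as far: 1.0 kcal/mol in the median against 0.4 kcal/mol; these numbers are on the change of level alone, not on how true either level is.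

This pair's own move of the gap, 0.3 kcal/mol, lies within the 0.8 kcal/mol that covers eight cases of ten; and the order stands: the lower barrier is the acetyl member's at M06-2X/def2-TZVP and at ωB97M-V/def2-TZVP.

How often such an estimate holds was counted on some computed cases of the class; for further cases it may hold less often.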